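Question: for the elimination in which `COC(=O)[CH2:4][CH2:5][Se@@:6](C)=[O:9]` gives `C=CC(=O)OC` and `C[Se]O`, follow the bond changes along the reaction path, locate the transition state and give the barrier.

One bond has to be made and two have to be broken. H4-O9 forms. H4-C4 breaks. C5-Se6 breaks. The labels are those of `COC(=O)[CH2:4][CH2:5][Se@@:6](C)=[O:9]>>COC(=O)[CH:4]=[CH2:5].C[Se:6][OH:9]`. In the reactant C4 is the carbon next to the ester group and it carries H4. C5 is the methylene carbon that links C4 to Se6. Se6 holds a methyl group and the oxygen O9. In the products C4-C5 rises to a double bond, Se6-O9 drops to a single bond, and the former H4 stands on O9, which is still bonded to Se6. The reacting atoms are C4, C5, Se6, O9 and H4, so they close a ring of five atoms when H4 passes from C4 to O9.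

Three things are open. Where on the path does the transition state lie? How is H4 shared between C4 and O9 at that place, and how long is C5-Se6 there? Do the two bonds to H4 change as a pair or in sequence?

Two conventions are needed for the answer. For what a bond order means, the bond orders are of Wiberg's kind, in the IAO basis. For the energies, unless something else is named, an energy here is an electronic energy at B3LYP-D3(BJ)/def2-SVP in the gas phase, and a barrier is counted from the minimum at the reactant end of the path.

Start with the position of the saddle point. The calculation finds that the transition state lies at 33% of the stretch of the path in which the bonds change. The atom to look at there is H4, which stands between the carbon it leaves and the oxygen that takes it, while Se6 is still held by C5. In the calculation, 33% into the stretch of the path in which the bonds change, the electronic energy at B3LYP-D3(BJ)/def2-SVP in the gas phase stands at 14.1 kcal/mol above the minimum at the reactant end of the path; H4-O9 is 1.25 Å long (bond order 0.44), H4-C4 is 1.37 Å long (0.44), C5-Se6 is 2.30 Å long (0.59).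

The height of that point is the barrier of the step. The calculation gives a barrier of 14.1 kcal/mol in electronic energy above the minimum at the reactant end of the path at B3LYP-D3(BJ)/def2-SVP in the gas phase. On the same geometries, the second level gives a barrier of 19.3 kcal/mol in electronic energy above the minimum at the reactant end of the path at ωB97M-V/def2-TZVP//B3LYP-D3(BJ)/def2-SVP in the gas phase.

Now the question about the two bonds to H4. One hydrogen atom takes part in both of them, and the bond orders can be followed over the whole path. The calculation finds that along the path H4-C4 and H4-O9 change together. For the number of stages, it finds that the path has a single stage.

What remains is the product end of the path. The things to look at there are the distance between C5 and Se6, the place of the former H4 on O9, and the energy against the starting minimum. In the calculation, 99% into the stretch of the path in which the bonds change, the electronic energy at B3LYP-D3(BJ)/def2-SVP in the gas phase stands at -2.5 kcal/mol above the minimum at the reactant end of the path; H4-O9 is 0.98 Å long (bond order 0.83), H4-C4 is 2.12 Å long (0.04), C5-Se6 is 3.02 Å long (0.09).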